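Let us start with what the drawing of `N/[C:5](=[N:8]\O)[CH:4](N)[NH2:1]` tells us. C5 is the carbon of a carbon-nitrogen double bond: it carries an amino group of its own, and its partner N8 carries a hydroxyl group. Next to C5 sits C4, a carbon with one hydrogen and two amino groups, one of which is N1. In the product `N[C:5]1([NH2:1])[N:8](O)[CH:4]1N` we find a ring of three atoms, C5, N8 and C4, with the hydroxyl group still on N8. C5 now holds two amino groups and C4 keeps only one.

We read the changes off the two drawings. C4-N8 forms, and that closes the small ring. C4-N1 breaks and C5-N1 forms, so the amino group N1 moves from one carbon to its neighbour. C5-N8 drops to a single bond. At the saddle point the reacting atoms C4, N1, C5 and N8 form a ring of four atoms. The saddle point and the minima on both sides of it come from optimisation at B3LYP-D3(BJ)/def2-SVP in the gas phase.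

Now we need energies, and a convention for them: unless something else is named, an energy here is an electronic energy at B3LYP-D3(BJ)/def2-SVP in the gas phase, and a barrier is counted from the minimum at the reactant end of the path. How high is the climb to this saddle point? And how does the number move when we keep these structures and change the level?

We take the levels one after another, and the barrier in electronic energy above the minimum at the reactant end of the path in the gas phase, always with the saddle point and the minima on both sides as optimised at B3LYP-D3(BJ)/def2-SVP, comes to 69.1 kcal/mol at B3LYP-D3(BJ)/def2-SVP, 69.3 kcal/mol at B3LYP/def2-SVP, 71.2 kcal/mol at M06-2X/def2-TZVP and 69.6 kcal/mol at ωB97M-V/def2-TZVP.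

What of the reaction energy? For the geometry's own level we write on the board a reaction energy in electronic energy between the minima at the two ends of the path at B3LYP-D3(BJ)/def2-SVP in the gas phase that comes to 27.7 kcal/mol. Next to it goes a reaction energy in electronic energy between the minima at the two ends of the path at B3LYP/def2-SVP//B3LYP-D3(BJ)/def2-SVP in the gas phase that comes to 27.9 kcal/mol. The third entry is a reaction energy in electronic energy between the minima at the two ends of the path at M06-2X/def2-TZVP//B3LYP-D3(BJ)/def2-SVP in the gas phase that comes to 25.5 kcal/mol. The fourth entry is a reaction energy in electronic energy between the minima at the two ends of the path at ωB97M-V/def2-TZVP//B3LYP-D3(BJ)/def2-SVP in the gas phase that comes to 26.5 kcal/mol.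

Then the shifts of the barrier against the geometry's own level, in the same order. As for the dispersion term, at B3LYP-D3(BJ)/def2-SVP, in electronic energy, the D3(BJ) dispersion term moves the barrier, counted from the minimum at the reactant end of the path, by 0.2 kcal/mol, which counts as about the same. For the next level on the board, in electronic energy in the gas phase, the change from B3LYP-D3(BJ)/def2-SVP to M06-2X/def2-TZVP//B3LYP-D3(BJ)/def2-SVP raises the barrier, counted from the minimum at the reactant end of the path, by 2.1 kcal/mol. And for the remaining one, in electronic energy in the gas phase, the change from B3LYP-D3(BJ)/def2-SVP to ωB97M-V/def2-TZVP//B3LYP-D3(BJ)/def2-SVP moves the barrier, counted from the minimum at the reactant end of the path, by 0.6 kcal/mol, which counts as about the same.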